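The structures come first: `O(C)c1c(cc(Br)cc1Br)Oc1[c:6](c(Br)c(cc1Br)Br)[O-:4].[CH3:5][Cl:9]>>Brc1[c:6]([O:4][CH3:5])c(c(Br)cc1Br)Oc1c(c(Br)cc(Br)c1)OC.[Cl-:9]`. The forecaster thought that O4 would attack C5 from the side opposite Cl9 in one step.

In the substrate, O4 bears the formal negative charge and stands on C6 of a ring with three bromine atoms. An ether oxygen links that ring to a second ring with two bromine atoms and a methoxy group. In the chloromethane, C5 bears three hydrogens and Cl9. As drawn, O4-C5 forms and C5-Cl9 breaks, giving chloride and a methyl ether. The step is a substitution of halide by an aryloxide.

The forecaster reasoned that a small oxygen anion would react with hardly any barrier above the separated molecules. It judged this anion a much poorer attacker. It reasoned that the charge should spread into the ring and be stabilised by the three bromine atoms and the aryloxy group. It concluded that O4 would be soft and weakly basic, perhaps as basic as chloride itself. It expected the electronic saddle point to lie clearly above the separate molecules. It reasoned that joining two species into one would cost much translational and rotational entropy. It expected the free energy barrier to contain both the electronic height and that entropy cost.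

The forecaster expected only a moderately exothermic step because the charge would pass from a well-stabilised aryloxide to a bare chloride. It judged that the transition state should therefore be close to central. It expected C5-Cl9 to be stretched beyond its reactant length. It expected O4-C5 to be longer than in the product ether.

The neural network potential OrbMol v2 yielded both energies and geometries. Throughout, values are gas-phase free energy (298 K and 1 atm, Grimme's treatment of low modes), measured from the separate molecules, if nothing else is said. Between the two sides of the step stands a reaction energy that comes to 24.8 kcal/mol between the isolated, relaxed molecules of the two sides. At this level the step is uphill between the separate molecules, so the guess of a moderately exothermic step did not hold. For the saddle point, the calculation gives a barrier that comes to 26.7 kcal/mol. The blind forecast of 21.0 kcal/mol for the barrier came out 5.7 kcal/mol too low. The path began from one initial conformer.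

Now the bonds, where charges and Wiberg bond orders are those of GFN2-xTB. The optimised saddle point has O4-C5-Cl9 at 178° in the transition state. Its bonds show O4-C5 with a bond order of 0.45 in the transition structure, C5-Cl9 with a bond order of 0.41 and C6-O4 with a bond order of 1.31. Between the two partners, the substrate has given up charge at the transition state, and the chloromethane has taken up charge at the transition state.

On the oxygen side of C5 the saddle point has O4-C5 measuring 1.87 Å at the transition state, beside O4-C5 at 1.46 Å at the product end. The blind forecast of 1.96 Å for O4-C5 at the saddle point came out 0.09 Å too long. On the chlorine side the same structure has C5-Cl9 of length 2.38 Å at the saddle point, beside C5-Cl9 measuring 1.80 Å at the start of the path. The blind guess of 2.13 Å for C5-Cl9 at the transition state ended up 0.25 Å too short. The potential imitates ωB97M-V with def2-TZVPD.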